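`C=C[C:3]#[N+:9][O-:8].c1coc([C:6]#[N:5])n1>>C=C[c:3]1[n:9][o:8][c:6](-c2ncco2)[n:5]1`

`C=C[C:3]#[N+:9][O-:8].COC[C:6]#[N:5]>>C=C[c:3]1[n:9][o:8][c:6](COC)[n:5]1`

As drawn, from left to right, either reaction is a 1,3-dipolar cycloaddition of a nitrile oxide to a cyano group.

Both reactions start from the same nitrile oxide, and the same five atoms react in each. In that molecule the chain C3-N9-O8 carries a positive formal charge on N9 and a negative one on O8, C3 is triply bonded to N9, and a vinyl group is attached to C3. The vinyl group has no bond that changes as drawn. The partner in each case is a nitrile, with C6 triply bonded to N5. Two bonds form, C3-N5 and O8-C6, and they close a ring of five atoms. The drawing has no bond that breaks. C3-N9 and N5-C6, triple bonds in the reactants, are double bonds in the products. The one change between the reactions is the group on C6, bonded directly to an atom that takes on a new bond. In the oxazol-2-yl member that group is an oxazole ring, five-membered with one oxygen and one nitrogen, joined to C6 through the carbon between those two atoms. In the methoxymethyl member it is a methylene carbon bearing a methoxy group. Each product is an uncharged oxadiazole, its ring running C3, N9, O8, C6, N5, with the vinyl group on C3 and the member's group on C6.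

Both kinds of energy rest on the geometries computed at B3LYP-D3(BJ)/def2-SVP, and the harmonic frequencies are computed there too; the level and the medium stay the same throughout: B3LYP-D3(BJ)/def2-SVP, in the gas phase; which barrier is the lower is said only for gaps over 1.0 kcal/mol; the two barriers have the same kind of zero: the separated molecules; a free energy here means 298.15 K and an ideal gas at 1 atm for every molecule; two freely moving molecules have become one body at the saddle point, which trades translation and rotation for vibration, and the free energy counts this trade where the electronic energy does not. The barriers in electronic energy are 9.1 kcal/mol for the oxazol-2-yl member and 7.3 kcal/mol for the methoxymethyl member; the gap is 1.8 kcal/mol, and the lower barrier is the methoxymethyl member's. In free energy, the oxazol-2-yl member has a barrier of 21.5 kcal/mol and the methoxymethyl member one of 20.4 kcal/mol, a gap of 1.1 kcal/mol with the methoxymethyl member as the lower. The barriers move by +12.4 kcal/mol for the oxazol-2-yl member and by +13.1 kcal/mol for the methoxymethyl member between electronic energy and free energy; the gap between the two, counted as the methoxymethyl member's barrier less the oxazol-2-yl member's, changes from -1.8 kcal/mol to -1.1 kcal/mol, by 0.7 kcal/mol. Over 60 counted pairs, made of 45 reactions of this class, by size, the median move is 12.4 kcal/mol for a barrier and 0.7 kcal/mol for a gap, and eight gaps of ten move by 1.2 kcal/mol or less; of the 44 pairs whose gap is called in electronic energy, the order in free energy is the same in 36, the reverse in none and too close to call in 8; this pair is one of those counted. As for a further pair of this class, take the gap in electronic energy as the estimate of the gap in free energy, usually to within 1.2 kcal/mol; against a gap's 0.7 kcal/mol, a barrier's own median move is 12.4 kcal/mol: twice as much or more; none of these numbers says how accurate the harmonic treatment is. The gap of this pair moves by 0.7 kcal/mol, which lies within the 1.2 kcal/mol that covers eight cases of ten; the order of the two holds, with the methoxymethyl member the lower in electronic energy as in free energy.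

How often such an estimate holds was counted on some computed cases of the class; for further cases it may hold less often.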